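In `c1ccc([C:3]#[N+:4][S-:2])cc1.C[C:5]#[C:7]C(F)F>>C[c:5]1[c:3](-c2ccccc2)[n:4][s:2][c:7]1C(F)F`, a phenyl group sits on C3, at the carbon end of the chain C3-N4-S2, and S2 at its other end carries the formal negative charge, with the formal positive charge on N4. In the alkyne partner, a methyl group stands on C5 and a difluoromethyl group on C7. Two bonds form, C3-C5 and S2-C7. The product is drawn as a five-membered ring in which the phenyl-bearing C3 is joined to the methyl-bearing C5, and S2 to the C7 that bears the difluoromethyl group. Both C3-N4 and C5-C7 are drawn as triple bonds on the left and as ring bonds on the right. As drawn, from left to right, this step is a 1,3-dipolar cycloaddition of a nitrile sulfide to an alkyne.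

The saddle point and the minima on both sides were optimised at B3LYP-D3(BJ)/def2-SVP in gas phase, and every other level here is a single point on those geometries. How high is the barrier on these structures, and how far does the number differ from one level to another? Unless something else is named, an energy here is an electronic energy at B3LYP-D3(BJ)/def2-SVP in the gas phase and a barrier is counted from the complex of the two partners.

The shifts come one level at a time, beginning with the dispersion term. At B3LYP-D3(BJ)/def2-SVP, in electronic energy, the D3(BJ) dispersion term lowers the barrier, counted from the complex of the two partners, by 1.6 kcal/mol. The basis set is the next thing to differ. Going from B3LYP-D3(BJ)/def2-SVP to B3LYP/6-31G(d)//B3LYP-D3(BJ)/def2-SVP, in electronic energy in the gas phase, raises the barrier, counted from the complex of the two partners, by 1.8 kcal/mol (this shift includes the effect of dropping the dispersion correction). The next level keeps that basis set under another functional. Going from B3LYP-D3(BJ)/def2-SVP to M06-2X/6-31G(d)//B3LYP-D3(BJ)/def2-SVP, in electronic energy in the gas phase, raises the barrier, counted from the complex of the two partners, by 2.5 kcal/mol. That functional then meets a new basis set. Going from B3LYP-D3(BJ)/def2-SVP to M06-2X/6-311+G(d,p)//B3LYP-D3(BJ)/def2-SVP, in electronic energy in the gas phase, raises the barrier, counted from the complex of the two partners, by 2.0 kcal/mol. A third functional closes the series on that same basis set. Going from B3LYP-D3(BJ)/def2-SVP to ωB97X-D/6-311+G(d,p)//B3LYP-D3(BJ)/def2-SVP, in electronic energy in the gas phase, raises the barrier, counted from the complex of the two partners, by 3.1 kcal/mol.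

Now the barriers themselves, level by level in the same order. The series opens with an 18.3 kcal/mol barrier in electronic energy above the complex of the two partners at B3LYP-D3(BJ)/def2-SVP in the gas phase. Next the step shows a 19.9 kcal/mol barrier in electronic energy above the complex of the two partners at B3LYP/def2-SVP//B3LYP-D3(BJ)/def2-SVP in the gas phase. The calculation then gives a 20.1 kcal/mol barrier in electronic energy above the complex of the two partners at B3LYP/6-31G(d)//B3LYP-D3(BJ)/def2-SVP in the gas phase. The following entry is a 20.8 kcal/mol barrier in electronic energy above the complex of the two partners at M06-2X/6-31G(d)//B3LYP-D3(BJ)/def2-SVP in the gas phase. After it stands a 20.3 kcal/mol barrier in electronic energy above the complex of the two partners at M06-2X/6-311+G(d,p)//B3LYP-D3(BJ)/def2-SVP in the gas phase. The series ends with a 21.4 kcal/mol barrier in electronic energy above the complex of the two partners at ωB97X-D/6-311+G(d,p)//B3LYP-D3(BJ)/def2-SVP in the gas phase.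

How much energy separates the two ends of the path, once the ring has closed? For the formation of the ring, the calculation arrives at a reaction energy of -66.7 kcal/mol in electronic energy between the minima at the two ends of the path at B3LYP-D3(BJ)/def2-SVP in the gas phase. The same two minima give a reaction energy of -64.4 kcal/mol in electronic energy between the minima at the two ends of the path at B3LYP/def2-SVP//B3LYP-D3(BJ)/def2-SVP in the gas phase and a reaction energy of -65.4 kcal/mol in electronic energy between the minima at the two ends of the path at B3LYP/6-31G(d)//B3LYP-D3(BJ)/def2-SVP in the gas phase. The next pair of entries is a reaction energy of -71.6 kcal/mol in electronic energy between the minima at the two ends of the path at M06-2X/6-31G(d)//B3LYP-D3(BJ)/def2-SVP in the gas phase and a reaction energy of -68.1 kcal/mol in electronic energy between the minima at the two ends of the path at M06-2X/6-311+G(d,p)//B3LYP-D3(BJ)/def2-SVP in the gas phase. The ring product closes the series with a reaction energy of -71.2 kcal/mol in electronic energy between the minima at the two ends of the path at ωB97X-D/6-311+G(d,p)//B3LYP-D3(BJ)/def2-SVP in the gas phase.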